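In `[CH:2]#[N+:3][NH-:6].CO[C:4]#[C:9]C>>CO[c:4]1[cH:2][n:3][nH:6][c:9]1C` two bonds have to be made, C2-C4 and N6-C9, and the triple bonds C2-N3 and C4-C9 have to give way. As drawn, from left to right, this step is a 1,3-dipolar cycloaddition of a nitrile imine to an alkyne. In `[CH:2]#[N+:3][NH-:6]`, a chain of three heavy atoms, C2 carries one hydrogen and is triple-bonded to N3, which bears the positive charge, while N6 at the other end bears one hydrogen and the negative charge. In `C[C:9]#[C:4]OC`, C4 carries a methoxy group and C9 a methyl group. The new ring in `CO[c:4]1[cH:2][n:3][nH:6][c:9]1C` has five atoms, two nitrogens and three carbons, and holds no formal charge: C4 bears the methoxy group, C9 the methyl group, and C2 and N6 one hydrogen each. The geometries come from B3LYP-D3(BJ)/def2-SVP; the barriers, electronic energies in the gas phase, count from the complex of the two partners. This step's barrier is 16.0 kcal/mol at M06-2X/def2-TZVP and 14.9 kcal/mol at ωB97M-V/def2-TZVP: it moves by -1.1 kcal/mol. Of its class 121 steps are computed alike: for them that move has a median of -1.3 kcal/mol, and eight of ten lie between -1.9 kcal/mol and -0.9 kcal/mol: this step lies inside that span. For a next step computed alike, put the ωB97M-V/def2-TZVP barrier at the M06-2X/def2-TZVP barrier plus the class's median, allowance 0.6 kcal/mol: eight of ten or more of the counted steps lay inside. Left as it stands, this step's 16.0 kcal/mol at M06-2X/def2-TZVP lies 1.1 kcal/mol from its barrier at ωB97M-V/def2-TZVP; the class's median added gives a sum of 14.7 kcal/mol, 0.2 kcal/mol away: within the allowance. The 121 steps counted include this step.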